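In the reactant, `CC[S:4]([CH2:3][CH3:6])=[N:2]C(=O)C(F)(F)F`, sulfur S4 carries two ethyl groups and a nitrogen, N2, joined to it by a double bond. N2 has one further substituent, a trifluoroacetyl group, bonded through its carbonyl carbon. Of the two ethyl groups, the one that reacts is the labelled one: its methylene carbon C3 sits directly on S4, and its methyl carbon C6 carries the hydrogen here named H6 beside two others. Read along the chain, N2, S4, C3, C6 and H6 are linked in a row, with N2 and H6 at its two ends. Drawn out, the step is `CC[S:4]([CH2:3][CH3:6])=[N:2]C(=O)C(F)(F)F>>[CH2:6]=[CH2:3].CC[S:4][NH:2]C(=O)C(F)(F)F`.

As drawn, from left to right, this step is a syn elimination of a sulfilimine over five centres, the nitrogen taking the beta hydrogen, giving an alkene and a sulfenamide.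

The H6-C6 bond breaks and the H6-N2 bond forms. The C3-S4 bond breaks in the same step. The C6-C3 bond rises to a double bond, and these two carbons make up ethene, `[CH2:6]=[CH2:3]`. In the other product, `CC[S:4][NH:2]C(=O)C(F)(F)F`, S4 bears one ethyl group and a single bond to N2, while N2 bears the former H6 and the trifluoroacetyl group.

One level throughout, B3LYP-D3(BJ)/def2-SVP, geometries and harmonic frequencies included; 298.15 K, an ideal gas at 1 atm; in this class one molecule passes through the saddle point; each barrier is taken from the reactant at its lowest located minimum. The Gibbs free energy of activation is the electronic barrier plus the changes in zero-point energy and thermal enthalpy, plus the entropy term, which is minus the temperature times the change in entropy. In electronic energy the barrier is 25.4 kcal/mol, in free energy 21.0 kcal/mol: this step's correction comes to -4.4 kcal/mol. A lone molecule gives up neither its translation nor much of its rotation on the way up, so the entropy term stays small: -0.3 kcal/mol. -3.6 kcal/mol is the median correction over 95 of the class's steps, and -4.2 kcal/mol to -3.1 kcal/mol holds four in five of them; the step told here lies under that range. The electronic barrier of a further step, lowered by 3.6 kcal/mol, estimates the barrier in free energy; the margin, 0.6 kcal/mol, was enough for at least four in five counted steps. For this step the median correction gives 21.8 kcal/mol, the computed barrier 21.0 kcal/mol: a gap of 0.8 kcal/mol, outside the margin. With the geometries unchanged, a better level, ωB97M-V/def2-TZVP, gives this step an electronic barrier of 36.8 kcal/mol.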